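`C[C@@H:8](c1ccc(F)cc1)[CH2:9][O:3][CH:5]=[O:7]>>C[C:8](c1ccc(F)cc1)=[CH2:9].[O:3]=[CH:5][OH:7]`

`COC[C@@H:8](C)[CH2:9][O:3][CH:5]=[O:7]>>COC[C:8](C)=[CH2:9].[O:3]=[CH:5][OH:7]`

Each of the two reactions drawn here, read from left to right, is an ester pyrolysis (syn elimination of an acid from a carboxylic or carbonic ester).

Common to the 4-fluorophenyl member and the methoxymethyl member is a formate ester of a primary alcohol. The methylene carbon C9 bears the ester oxygen O3, O3 is bonded to the formyl carbon C5, and C5 carries the carbonyl oxygen O7 and a hydrogen. C9 is joined to the stereocentre C8, which bears H8 and a methyl group. In both reactions H8-O7 forms, H8-C8 breaks and C9-O3 breaks. The reacting atoms H8, C8, C9, O3, C5 and O7 form a ring of six atoms at the transition state. C8-C9 rises to a double bond, O3-C5 rises to a double bond, and C5-O7 drops to a single bond. The one group that is changed is the remaining substituent on C8, itself a reacting atom: a 4-fluorophenyl ring, attached through a ring carbon, in the 4-fluorophenyl member, and a methoxymethyl group, attached through its methylene carbon, in the methoxymethyl member. Each member gives formic acid, in which O3 is the carbonyl oxygen and O7 carries the former H8. Each also gives an alkene with a terminal methylene, C9, where C8 keeps the methyl group and the changed group.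

Both levels use one set of geometries, optimised at B3LYP-D3(BJ)/def2-SVP; either member's barrier starts from the reactant at its lowest located minimum; all barriers here are electronic energies in the gas phase; two barriers that lie 1.0 kcal/mol or less apart count as too close to call.

At B3LYP-D3(BJ)/def2-SVP one finds a barrier of 49.1 kcal/mol for the 4-fluorophenyl member and of 50.4 kcal/mol for the methoxymethyl member: the 4-fluorophenyl member has the lower barrier, by 1.3 kcal/mol.

The 4-fluorophenyl member's barrier stands at 53.7 kcal/mol and the methoxymethyl member's at 53.9 kcal/mol at ωB97M-V/def2-TZVP; the gap, 0.2 kcal/mol, is too close to call.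

From B3LYP-D3(BJ)/def2-SVP to ωB97M-V/def2-TZVP the 4-fluorophenyl member's barrier moves by +4.6 kcal/mol and the methoxymethyl member's by +3.5 kcal/mol; the gap between the two, counted as the methoxymethyl member's barrier less the 4-fluorophenyl member's, changes from +1.3 kcal/mol to +0.2 kcal/mol, by 1.1 kcal/mol.

Over 154 counted pairs, made of 164 reactions of this class, a single barrier moves by a median of 4.7 kcal/mol, the gap of a pair by a median of 0.6 kcal/mol, signs left aside; eight of ten gaps stay within 1.1 kcal/mol; 102 of the pairs have a gap that is called at B3LYP-D3(BJ)/def2-SVP: at ωB97M-V/def2-TZVP the order is kept in 92 of these, turned round in none and too close to call in 10; this pair is one of those counted.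

As for a further pair of this class, carry the gap over from B3LYP-D3(BJ)/def2-SVP to ωB97M-V/def2-TZVP unchanged and allow 1.1 kcal/mol, which covers eight cases of ten; against a gap's 0.6 kcal/mol, a barrier's own median move is 4.7 kcal/mol: twice as much or more; these numbers leave aside how near either level comes to the truth.

For this pair the gap's move is 1.1 kcal/mol: within the 1.1 kcal/mol that covers eight cases of ten; the pair's order, called at B3LYP-D3(BJ)/def2-SVP, comes too close to call at ωB97M-V/def2-TZVP.

How often such an estimate holds was counted on some computed cases of the class; for further cases it may hold less often.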